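Which bonds get made and broken in `FC(F)(F)/[CH:3]=[CH:8]/[CH:9]=[CH2:4].O=[N+]([O-])[CH:5]=[CH2:2]>>O=[N+]([O-])[C@H:5]1[CH2:4][CH:9]=[CH:8][C@@H:3](C(F)(F)F)[CH2:2]1`? The step drawn here, read from left to right, is a Diels-Alder reaction. Two bonds form: C4-C5 and C3-C2. Nothing breaks outright; the other four changes are changes of bond order. C4-C9 drops to a single bond, C8-C3 drops to a single bond, C5-C2 drops to a single bond, and C9-C8 rises to a double bond.

Now the molecules, so I can place all that later. In `FC(F)(F)/[CH:3]=[CH:8]/[CH:9]=[CH2:4]`, C3, C8, C9 and C4 make an open chain of four carbons, with double bonds at C8-C3 and C4-C9 and a single bond at C9-C8. The trifluoromethyl group is on C3, C8 and C9 carry one hydrogen each, and C4 is a methylene end. The double bond at C8-C3 is drawn trans. The partner, `O=[N+]([O-])[CH:5]=[CH2:2]`, is nitroethene: C5 and C2 joined by a double bond. C5 carries the nitro group, drawn with a positive nitrogen and a negative oxygen, plus one hydrogen, and C2 is a methylene end. Watch the pairing as drawn: methylene end C4 goes to the nitro-bearing C5, and the trifluoromethyl-bearing C3 goes to methylene end C2.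

What's new in the product, `O=[N+]([O-])[C@H:5]1[CH2:4][CH:9]=[CH:8][C@@H:3](C(F)(F)F)[CH2:2]1`, is a six-membered carbon ring with one double bond, at C9-C8. C5 now bears the nitro group and one hydrogen, C3 bears the trifluoromethyl group and one hydrogen, and C2 is the methylene linking them. Both C3 and C5 are stereocentres, each drawn with a defined configuration.

On geometries from B3LYP-D3(BJ)/def2-SVP throughout: electronic energies in the gas phase, with barriers from the separated molecules. From B3LYP-D3(BJ)/def2-SVP to B3LYP-D3(BJ)/def2-TZVP this step's barrier goes from 8.2 kcal/mol to 13.5 kcal/mol: by +5.3 kcal/mol. Its class, 3,831 steps computed alike, has a median of +4.1 kcal/mol for that change, with eight of ten from +3.3 kcal/mol to +5.1 kcal/mol: this step lies over the upper end of that span. Add the class's median to a barrier at B3LYP-D3(BJ)/def2-SVP: in eight of ten or more of these steps the sum lay within 1.0 kcal/mol of the barrier at B3LYP-D3(BJ)/def2-TZVP; on a next step of the class allow for as much. Held against this step: the sum, 12.3 kcal/mol, lies 1.2 kcal/mol from the barrier at B3LYP-D3(BJ)/def2-TZVP, 13.5 kcal/mol: outside the allowance.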